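In the diene `c1ccc([C:1]2=[CH:6][CH:8]=[CH:7]C2)cc1` the phenyl group sits on C1, one end of the conjugated chain that runs C1, C6, C8, C7. A ring methylene group joins C1 to C7 and closes a five-membered carbocycle. C6, C8 and C7 each carry one hydrogen. The partner is formaldehyde, `[CH2:4]=[O:9]`, whose carbon C4 bears two hydrogens and whose oxygen O9 bears none. The product `c1ccc([C@@:1]23C[C@@H:7]([CH:8]=[CH:6]2)[O:9][CH2:4]3)cc1` is bicyclic, with the methylene group as a one-atom bridge between C1 and C7.

Reading reactants against product, C1-C4 forms and C7-O9 forms, so the carbonyl carbon ends up on the phenyl-bearing carbon and the oxygen on the unsubstituted diene terminus. Within the diene, C1-C6 drops to a single bond, C8-C7 drops to a single bond, and C6-C8 rises to a double bond. The carbonyl bond C4-O9 drops to a single bond. C1 becomes a quaternary stereocentre bonded to the phenyl group, the bridge, C6 and C4.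

The saddle point and the minima on both sides were optimised once, and each further level is a single-point evaluation on those structures. How high is the barrier at the level of the optimisation? What does each of the other levels assign to it, and by how much does each differ from the optimisation level? For the convention, the level is B3LYP-D3(BJ)/def2-SVP in the gas phase and the energies are given in electronic energy, unless something else is named; a barrier is counted from the separated molecules.

Starting with the optimisation level and then taking its basis-set variants and the remaining methods in turn, the barrier in electronic energy above the separated molecules in the gas phase, always with the saddle point and the minima on both sides as optimised at B3LYP-D3(BJ)/def2-SVP, comes to 15.0 kcal/mol at B3LYP-D3(BJ)/def2-SVP, 14.1 kcal/mol at B3LYP-D3(BJ)/6-31G(d), 17.9 kcal/mol at B3LYP-D3(BJ)/def2-TZVP, 14.7 kcal/mol at M06-2X/6-31G(d), 11.4 kcal/mol at PBE0-D3(BJ)/def2-SVP and 16.8 kcal/mol at ωB97M-V/def2-TZVP.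

The energy balance of the cycloaddition is treated in the same order. At the optimisation level the calculation gives a -9.0 kcal/mol reaction energy in electronic energy between the separate, relaxed molecules of the two sides at B3LYP-D3(BJ)/def2-SVP in the gas phase. With the next basis set comes a -9.9 kcal/mol reaction energy in electronic energy between the separate, relaxed molecules of the two sides at B3LYP-D3(BJ)/6-31G(d)//B3LYP-D3(BJ)/def2-SVP in the gas phase. The third basis set yields a -4.0 kcal/mol reaction energy in electronic energy between the separate, relaxed molecules of the two sides at B3LYP-D3(BJ)/def2-TZVP//B3LYP-D3(BJ)/def2-SVP in the gas phase. The following level returns a -16.9 kcal/mol reaction energy in electronic energy between the separate, relaxed molecules of the two sides at M06-2X/6-31G(d)//B3LYP-D3(BJ)/def2-SVP in the gas phase. Next stands a -17.8 kcal/mol reaction energy in electronic energy between the separate, relaxed molecules of the two sides at PBE0-D3(BJ)/def2-SVP//B3LYP-D3(BJ)/def2-SVP in the gas phase. The sixth level has a -13.7 kcal/mol reaction energy in electronic energy between the separate, relaxed molecules of the two sides at ωB97M-V/def2-TZVP//B3LYP-D3(BJ)/def2-SVP in the gas phase.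

The shifts of the barrier against the optimisation level come next, level by level. Going from B3LYP-D3(BJ)/def2-SVP to B3LYP-D3(BJ)/6-31G(d)//B3LYP-D3(BJ)/def2-SVP, in electronic energy in the gas phase, moves the barrier, counted from the separated molecules, by 0.9 kcal/mol, which counts as about the same. Going from B3LYP-D3(BJ)/def2-SVP to B3LYP-D3(BJ)/def2-TZVP//B3LYP-D3(BJ)/def2-SVP, in electronic energy in the gas phase, raises the barrier, counted from the separated molecules, by 2.9 kcal/mol. Going from B3LYP-D3(BJ)/def2-SVP to M06-2X/6-31G(d)//B3LYP-D3(BJ)/def2-SVP, in electronic energy in the gas phase, moves the barrier, counted from the separated molecules, by 0.3 kcal/mol, which counts as about the same. Going from B3LYP-D3(BJ)/def2-SVP to PBE0-D3(BJ)/def2-SVP//B3LYP-D3(BJ)/def2-SVP, in electronic energy in the gas phase, lowers the barrier, counted from the separated molecules, by 3.6 kcal/mol. Going from B3LYP-D3(BJ)/def2-SVP to ωB97M-V/def2-TZVP//B3LYP-D3(BJ)/def2-SVP, in electronic energy in the gas phase, raises the barrier, counted from the separated molecules, by 1.8 kcal/mol.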